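What changes in this step, bond by bond, and what barrier does the calculation give for it?

Start with the groups on the reacting atoms in `COC(C[C:1](C)([CH3:8])[Se@:5](C)=[O:7])OC>>COC(C[C:1](C)=[CH2:8])OC.C[Se:5][OH:7]`. As drawn, from left to right, this step is a selenoxide syn elimination.

In the reactant `COC(C[C:1](C)([CH3:8])[Se@:5](C)=[O:7])OC`, C1 bears no hydrogen. Its four neighbours are Se5, the methyl carbon C8, a further methyl group and a methylene group, and that methylene group leads to a carbon bearing two methoxy groups. H8 is one of the three hydrogens on C8. Se5 bears a methyl group of its own and O7, which is drawn doubly bonded to it.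

Two bonds break in this step: H8-C8 and C1-Se5. One bond forms: H8-O7, which joins the hydrogen from C8 to the oxygen on selenium. The C8-C1 bond rises to a double bond, and in `[CH2:8]=[C:1](C)CC(OC)OC` C8 is a terminal methylene carbon. The Se5-O7 bond drops to a single bond: in `C[Se:5][OH:7]`, O7 bears the former H8, and Se5 is bonded to O7 and one methyl carbon.

Counted from the reactant at its lowest located minimum: electronic energies, gas phase, geometries from B3LYP-D3(BJ)/def2-SVP throughout. At B3LYP/def2-SVP this step's barrier is 18.9 kcal/mol, at B3LYP-D3(BJ)/def2-SVP 19.5 kcal/mol: a move by +0.6 kcal/mol. In its class the 151 steps computed alike have a median move of +0.8 kcal/mol; between +0.1 kcal/mol and +1.9 kcal/mol fall eight of ten moves: this step lies inside that span. A median move of +0.8 kcal/mol is less than the scatter around it: the allowance counts for more than the median; the class's median added to the barrier at B3LYP/def2-SVP estimates the barrier at B3LYP-D3(BJ)/def2-SVP for a next step computed alike, 1.1 kcal/mol being the allowance: for eight of ten or more of the counted steps the allowance was enough. This step's own barriers, 18.9 kcal/mol at B3LYP/def2-SVP and 19.5 kcal/mol at B3LYP-D3(BJ)/def2-SVP, differ by 0.6 kcal/mol; counting the median in, the sum is 19.7 kcal/mol, the distance 0.2 kcal/mol: within the allowance. This step is one of the 151 steps counted. On the same geometries the more reliable ωB97M-V/def2-TZVP gives this step a barrier of 26.5 kcal/mol.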